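`N#Cc1cccc(-[n:8]2[n:7][n:4][c:2](C(F)(F)F)[n:3]2)c1`

The bonds to keep an eye on are C2-N4, N8-N7, C2-N3 and N7-N4, and they sit in this reaction: `N#Cc1cccc(-[n:8]2[n:7][n:4][c:2](C(F)(F)F)[n:3]2)c1>>N#Cc1cccc([N-:8][N+:3]#[C:2]C(F)(F)F)c1.[N:7]#[N:4]`. As drawn, from left to right, this step is a loss of dinitrogen from a 2,5-disubstituted tetrazole to a nitrile imine.

One neutral molecule, `N#Cc1cccc(-[n:8]2[n:7][n:4][c:2](C(F)(F)F)[n:3]2)c1`, goes in, and two come out: `N#Cc1cccc([N-:8][N+:3]#[C:2]C(F)(F)F)c1` and the dinitrogen `[N:7]#[N:4]`. Start with the tetrazole. Its ring has five atoms, four of them nitrogen and one of them carbon. Going round from the substituted nitrogen, the atoms run N8, N7, N4, C2, N3 and back to N8. So N8 has N7 and N3 as its ring neighbours, and C2 sits between N3 and N4.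

Two substituents hang on this ring. N8 carries a benzene ring, and on that benzene ring a cyano group stands meta to the attachment point. C2 carries a trifluoromethyl group. N7, N4 and N3 carry no substituent at all.

Now take the ring apart, atom by atom. Two bonds break: C2-N4 and N8-N7. Both are ring bonds, and they lie on either side of the pair N7 and N4. Cut both, and that pair comes away as one unit, its two atoms still joined to each other. This unit is the dinitrogen, where N7-N4 is drawn as a triple bond.

What stays behind is an open chain of three atoms: N8, N3 and C2. N8 keeps its benzene ring and stays joined to N3. C2 keeps its trifluoromethyl group, and C2-N3 is drawn as a triple bond in this product. The drawn formal charges sit on the chain, minus on N8 and plus on N3, while the starting tetrazole is drawn with none.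

No new link appears between atoms that were apart: each pair bonded in the products was already bonded in the ring. The cyano group and the trifluoromethyl group take no part in the bond changes as drawn.

How far have C2-N4 and N8-N7 got at the saddle point of this step?

How far a bond has come means the share that it has made of its change in Wiberg bond order between the path's two ends; energies are electronic, at B3LYP-D3(BJ)/def2-SVP, in the gas phase, counted from the minimum at the reactant end of the path. The step has a barrier of 38.8 kcal/mol and a reaction energy of +18.1 kcal/mol. The saddle point has C2-N4 at 1.77 Å (bond order 0.52) and N8-N7 at 2.34 Å (bond order 0.23). There the two breaking bonds have come 72% of their way on the mean; in its class, 74 steps computed alike, the median is 68% and eight of ten lie between 67% and 71%: this step lies at the upper edge of that span, within a point of its end. Halved at the median of their reaction energies, +20.4 kcal/mol, these steps show a median of 68% at the saddle points of the less uphill half and of 69% in the other half: within a point of each other: in this class the two halves do not part; this step is of the less uphill half. Three classes, computed alike and ordered by their median reaction energies, each with that median and, behind it, the median of how far the bonds have come at its saddle points: 118 steps of the kind a 1,3-dipolar cycloaddition of a nitrile oxide to an alkyne: -76.2 kcal/mol, 18%; 657 steps of the kind a 1,3-dipolar cycloaddition of a diazo compound to an alkene: -23.3 kcal/mol, 34%; this step's own class, 74 steps: +20.4 kcal/mol, 68%. In this step's class the bonds have come within 3 points of the class's median in eight of ten or more of the steps: so much to allow for on a next step of the class. At the more reliable ωB97M-V/def2-TZVP the median reaction energy for the 1,3-dipolar cycloaddition of a diazo compound to an alkene would be about -31 kcal/mol in place of -23.3 kcal/mol.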